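Which groups sit on or next to the reacting atoms? In the boron enolate `C/[CH:9]=[C:8](/C)[O:5][B:4](C)C`, a methyl group stands on C9 and another on C8, and two methyl groups stand on B4. In the aldehyde `FC[CH:7]=[O:3]`, a fluoromethyl group stands on C7, and O3 is the carbonyl oxygen. The product side holds one molecule, `C[C@H:9]([C:8](C)=[O:5])[C@@H:7](CF)[O:3][B:4](C)C`.

As drawn, from left to right, this step is an aldol addition of a boron enolate to an aldehyde over a ring of six in which boron passes from the enolate's oxygen to the aldehyde's.

Which bonds are new on the product side? There are two: C9-C7 joins the end carbon of the enolate to the carbon of the aldehyde, and B4-O3 joins boron to the oxygen of the aldehyde.

Which bond is gone? There is one: O5-B4, the link between boron and the oxygen of the enolate.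

What becomes of the double bonds of the two reactants? C9-C8 drops to a single bond and O3-C7 drops to a single bond, while C8-O5 rises to a double bond.

What does the product carry at these atoms? C8 and O5 make up a ketone group, and O3 bears the dimethylboryl group. C9 and C7 are drawn as new stereocentres.

Throughout this class two molecules become one; for both reaction energies the reactant side's energy is taken off the product side's: a difference between the separate, relaxed molecules of the two sides; energies, geometries and harmonic frequencies alike come from B3LYP-D3(BJ)/def2-SVP, gas phase.

The correction of this step is +4.2 kcal/mol: its reaction energy is -33.1 kcal/mol in electronic energy and -28.9 kcal/mol with zero-point energy.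

Every vibration keeps some energy even at absolute zero, its zero-point energy; where two molecules join, part of their translation and rotation turns into new vibrations, which add to the product side's zero-point energy.

Over all 22,029 computed steps in which two molecules become one, whatever their class, none larger than 28 non-hydrogen atoms, the median correction is +4.5 kcal/mol, four in five from +3.4 kcal/mol to +5.6 kcal/mol; without a class to go by, the estimate is the electronic reaction energy plus 4.5 kcal/mol, give or take 1.1 kcal/mol. That count is mostly of cycloadditions, though, and a whole class of any kind can lie outside its margin.

In this one class 54 steps are counted: median correction +4.2 kcal/mol, four fifths of them between +3.5 kcal/mol and +4.8 kcal/mol; this step lies inside that range.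

Knowing the class sharpens the estimate: add 4.2 kcal/mol to the electronic reaction energy of a further step to reach the one with zero-point energy, margin 0.7 kcal/mol (how far that range reaches from its median); neither margin says how accurate a reaction energy is at this level: each measures the spread of the correction.

For this step the coarser estimate is -28.6 kcal/mol, the computed value -28.9 kcal/mol: 0.3 kcal/mol away, inside the coarser rule's margin of 1.1 kcal/mol.

The class's rule on this step: -33.1 kcal/mol plus 4.2 kcal/mol gives -28.9 kcal/mol, which is the computed value to the tenth; the nearer estimate is the class's.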